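Note to self: how much of the ring actually exists when this chain reaches its transition state?

The step as drawn: `C[C:5](=[CH2:2])/[CH:6]=[CH:1]\[CH:4]=[CH:7]/[C:3](F)=[CH2:11]>>C/[C:5]1=[CH:6]/[CH:1]=[CH:4]\[CH:7]=[C:3](\F)[CH2:11][CH2:2]1`

Reading the drawing first. The chain has four double bonds in a row: C2-C5, C6-C1, C4-C7 and C3-C11. Both ends, C2 and C11, are methylene carbons. C5, next to C2, carries a methyl group, and C3, next to C11, carries the fluorine. One bond forms, C2-C11, joining the two ends. The product is drawn as an eight-membered ring. C2-C5, C6-C1, C4-C7 and C3-C11 each drop to a single bond, while C5-C6, C1-C4 and C7-C3 each rise to a double bond.

As drawn, from left to right, this step is an 8 pi electrocyclic ring closure of an octatetraene. The barrier is counted from the lowest conformer of the tetraene; the reactant end of the computed path is a coiled form of the chain that lies above that conformer, so a height counted from that end is smaller and is not the barrier of the reaction.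

Open points to work through: how long is the new bond at the saddle point, how far has each bond in the chain moved, do the two ends shift in charge, how high is the climb, and where does the step end?

Start with the new bond. The optimised saddle point shows C2-C11 measuring 2.35 Å at the transition state, and the closed ring has C2-C11 measuring 1.53 Å at the product end of the path. Charges are IAO charges and bond orders are Wiberg bond orders in the IAO basis, at B3LYP-D3(BJ)/def2-SVP. In those terms the saddle point has C2-C11 with a bond order of 0.29 at the transition state. C2-C11 stands at 26% of its change in bond order. Where does that put the saddle point on the path? The transition state is early.

Now the rest of the chain. Two of the four bonds drawn double in the tetraene show C2-C5 with a bond order of 1.54 at the transition state and C6-C1 with a bond order of 1.52. The other two show C4-C7 with a bond order of 1.52 and C3-C11 with a bond order of 1.52. The three bonds drawn double in the ring show C5-C6 with a bond order of 1.29, C1-C4 with a bond order of 1.32 and C7-C3 with a bond order of 1.28.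

Do the methylene ends shift in charge on the way up? One end has C2 with a charge of -0.27 e at the reactant end of the path and C2 with a charge of -0.25 e at the transition state. The other has C11 with a charge of -0.33 e at the reactant end of the path and C11 with a charge of -0.30 e at the transition state.

Then the energies. Unless something else is named, an energy here is an electronic energy at ωB97M-V/def2-TZVP on geometries from B3LYP-D3(BJ)/def2-SVP in the gas phase and a barrier is counted from the reactant at its lowest located minimum. The calculation gives the step a barrier of 13.3 kcal/mol in electronic energy above the reactant at its lowest located minimum at ωB97M-V/def2-TZVP//B3LYP-D3(BJ)/def2-SVP in the gas phase. The closed ring comes with a -21.0 kcal/mol reaction energy in electronic energy between the reactant and the product, each at its lowest located minimum at ωB97M-V/def2-TZVP//B3LYP-D3(BJ)/def2-SVP in the gas phase.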